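`C1CC12[CH:2]=[CH:8][CH:9]=[CH:4]2.C[C:1](c1ccco1)=[S:3]>>C[C@@:1]1(c2ccco2)[C@@H:2]2C3(CC3)[C@@H:4]([CH:9]=[CH:8]2)[S:3]1`

`C1CC12[CH:2]=[CH:8][CH:9]=[CH:4]2.C[C:1](C1CC1)=[S:3]>>C[C@@:1]1(C2CC2)[C@@H:2]2C3(CC3)[C@@H:4]([CH:9]=[CH:8]2)[S:3]1`

Read from left to right, both reactions drawn here are of one class: each is a hetero-Diels-Alder reaction of a diene with a thiocarbonyl compound.

One group is swapped between the two drawings, and it sits on C1 of the thioketone, an atom that gains a bond in the reaction. The 2-furyl member carries a furan ring there, joined through the ring carbon next to its oxygen. The cyclopropyl member carries a three-membered carbon ring, joined through one of its carbons. Everything else is the same in both. C1 also bears a methyl group and is double-bonded to the sulfur atom S3. The diene is a five-membered carbon ring with double bonds C2-C8 and C9-C4; its fifth carbon is bonded to C2 and C4 and is shared with a cyclopropane ring. Two new bonds form, C2-C1 and C4-S3. No bond comes apart entirely: C1-S3, C2-C8 and C9-C4 each drop to a single bond, and C8-C9 rises to a double bond. Each product is a bridged bicycle, built on a six-membered ring of C1, C2, C8, C9, C4 and S3, with the carbon that keeps the cyclopropane ring spanning C2 and C4. In it, C1 holds the methyl group, the swapped group, S3 and C2.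

Which barrier is the lower is said only for gaps over 1.0 kcal/mol; one set of geometries, from B3LYP-D3(BJ)/def2-SVP, serves both levels; for either member a barrier is the height above the separated molecules; electronic energy and the gas phase apply to every barrier here.

The 2-furyl member comes to a barrier of 19.7 kcal/mol at B3LYP/def2-SVP, the cyclopropyl member to one of 20.4 kcal/mol, a gap of 0.7 kcal/mol: too close to call.

At B3LYP-D3(BJ)/def2-SVP the barrier is 6.3 kcal/mol for the 2-furyl member and 7.6 kcal/mol for the cyclopropyl member; between the two lies a gap of 1.3 kcal/mol, the 2-furyl member being the lower.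

The barriers move by -13.4 kcal/mol for the 2-furyl member and by -12.8 kcal/mol for the cyclopropyl member between B3LYP/def2-SVP and B3LYP-D3(BJ)/def2-SVP; the gap between the two, counted as the cyclopropyl member's barrier less the 2-furyl member's, changes from +0.7 kcal/mol to +1.3 kcal/mol, by 0.6 kcal/mol.

Across 80 counted pairs of 107 reactions in this class, a barrier's move has a median size of 11.7 kcal/mol, a gap's move one of 0.5 kcal/mol, and eight of ten gaps move by no more than 1.2 kcal/mol; where the gap is called at B3LYP/def2-SVP, in 46 pairs, the order holds at B3LYP-D3(BJ)/def2-SVP in 38, turns in 1 and is too close to call in 7; this pair is among those counted.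

For a further pair of this class, the gap at B3LYP/def2-SVP stands for the gap at B3LYP-D3(BJ)/def2-SVP, give or take 1.2 kcal/mol in eight cases of ten; the barriers themselves move at least twice as far: 11.7 kcal/mol in the median against 0.5 kcal/mol; what is counted is what the change of level does to a pair's gap, not the error of either level.

Here the gap moves by 0.6 kcal/mol, which is within the allowance of 1.2 kcal/mol; too close to call at B3LYP/def2-SVP, the pair's order is called at B3LYP-D3(BJ)/def2-SVP: the 2-furyl member has the lower barrier.

How often such an estimate holds was counted on some computed cases of the class; for further cases it may hold less often.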